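`C[C:9](=[O:2])[C@H:3](c1ccncc1)[SiH3:5]>>C/[C:9]([O:2][SiH3:5])=[CH:3]/c1ccncc1`

`C[C:9](=[O:2])[C@H:3](C(F)F)[SiH3:5]>>C/[C:9]([O:2][SiH3:5])=[CH:3]/C(F)F`

Taken from left to right as drawn, each of the two reactions is a 1,3-shift of a silyl group from carbon to oxygen.

Same atoms at the core of both reactions: the methyl-bearing carbon C9, its neighbours O2 and C3, and the silyl group with its silicon Si5. On the left-hand side of the 4-pyridyl member and of the difluoromethyl member stands a ketone with the silyl group on C3; C3 also carries one hydrogen and the varied group. On the right-hand side of each stands a silyl enol ether, with the silyl group on O2. New on the right: the Si5-O2 bond. Gone from the left: the Si5-C3 bond. C9-O2 drops to a single bond, and C3-C9 rises to a double bond. The one group that is changed sits directly on C3 on both sides, so it stands on an atom whose bonds change. In the 4-pyridyl member it is a six-membered pyridine ring, bonded to C3 through the ring carbon opposite the ring nitrogen. In the difluoromethyl member it is a carbon bearing two fluorines and one hydrogen, bonded to C3 through that carbon.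

Neither the level nor the medium changes: each number is a reaction energy at B3LYP-D3(BJ)/def2-SVP in the gas phase; for both members the reaction energy is taken between the reactant and the product, each at its lowest located minimum, right-hand side less left-hand side; the four numbers rest on the structures optimised at B3LYP-D3(BJ)/def2-SVP, on which the harmonic frequencies are computed at the same level; which member has the lower, that is the more negative, reaction energy is said only for differences above 1.0 kcal/mol; in the zero-point-corrected energy each molecule's electronic energy is raised by the zero-point energy of its harmonic vibrations.

In electronic energy the 4-pyridyl member shows a reaction energy of -9.1 kcal/mol, the difluoromethyl member one of -5.0 kcal/mol; the difference comes to 4.1 kcal/mol, and the lower value belongs to the 4-pyridyl member.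

Taken in the zero-point-corrected energy, the reaction energy is -8.6 kcal/mol in the 4-pyridyl member's case and -4.7 kcal/mol in the difluoromethyl member's: a difference of 3.9 kcal/mol, and the 4-pyridyl member lies lower.

Subtracting the 4-pyridyl member's reaction energy from the difluoromethyl member's gives the energy of a formal exchange: the difluoromethyl member's reaction forwards, the 4-pyridyl member's backwards.

As the kind of energy changes, the 4-pyridyl member's reaction energy shifts by +0.5 kcal/mol, the difluoromethyl member's by +0.3 kcal/mol; that takes the difference from +4.1 kcal/mol to +3.9 kcal/mol: a change of 0.2 kcal/mol.

In this class, where 196 pairs of 185 reactions are counted, by size, reaction energies shift by 0.2 kcal/mol in the median and differences change by 0.2 kcal/mol; eight in ten differences change by no more than 0.4 kcal/mol; 145 pairs can be ranked in electronic energy, and in the zero-point-corrected energy the ranking is unchanged in 143, reversed in none and lost, as too close, in 2; the pairs counted for the class include this pair.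

Looking ahead to the next pair of this class, the difference in electronic energy serves as the estimate in the zero-point-corrected energy, to within 0.4 kcal/mol eight times out of ten; the ranking is kept in 143 of 145 ranked pairs; in this class one reaction energy alone shifts no more than a difference changes: 0.2 kcal/mol against 0.2 kcal/mol in the median; the 0.4 kcal/mol reflects how the differences scatter, not how accurate the harmonic treatment is.

Carried over unchanged, this pair's difference would be off by 0.2 kcal/mol, within the 0.4 kcal/mol allowed; the 4-pyridyl member stays the lower member, in electronic energy and in the zero-point-corrected energy.

How often such an estimate holds was counted on some computed cases of the class; for further cases it may hold less often.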